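How high is the barrier for this rhodium step? Here it is, from start to end: `[Rh+2:1]<-1<-2<-3<-4([O:4]C(=[O:2])C)(<-[c]5([c]4(C)[c]3([c]2(C)[c-]51C)C)C)<-[n:6]1c(cc2n(ccc2)c1)-c1[cH:5]/c(=N\O)c2cc(ccc2o1)OCCOC>>[Rh+2:1]<-1<-2<-3<-45(<-[c]6([c]1([c]2(C)[c]3([c-]64C)C)C)C)(<-[n:6]1cn2cccc2cc1-c1oc2c(cc(OCCOC)cc2)/c([c:5]15)=N/O)<-[O:4]=C([OH:2])C` What happens here is a carbon-hydrogen cleavage at rhodium in which a bound carboxylate takes the hydrogen. In the drawing Rh1-C5 and H5-O2 form while C5-H5 breaks. Behind both geometries and energies stands a neural network potential named OrbMol v2. An arrow in the drawing shows a ligand atom that lends electrons to the metal, and neighbouring carbons with arrows are held side-on as one unit. At the start Rh1 bears pentamethylcyclopentadienyl and acetate. The acetate sits on Rh1 through O4, and its other oxygen, O2, stays off the metal. The substrate is held through N6, a ring nitrogen of the fused heterocycle. C5 carries H5 and lies between the ring carbon bearing that heterocycle and the carbon of the oxime. At the start C5 is within reach of Rh1, a contact that is not drawn. This is one step of the cycle, from a complex taken as formed. The complex is a singly charged cation, taken without a counterion. Opening the carboxylate chelate comes before this step and is not in the barrier. In the end form the acetate has become acetic acid, held on Rh1 through O4.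

A blind forecast came first; it saw the kind of step, the drawing and a short note on the start, and no number. The forecaster took the metal for a cationic, electron-poor centre, anchored to the substrate through N6, and judged that closing Rh1 onto C5 built a favourable metallacycle with little strain. It saw O2 of the acetate pointing toward H5, a well-prepared ring for concerted proton transfer. With C5 already touching the metal, it reckoned that part of the approach cost was paid and that the count began from a pre-organised minimum. It took H5 for moderately acidic, on a vinylic carbon in an electron-rich ring that could give its pi density to the metal, and it gave the methylated ring only a little steric cost, which pointed to a modest barrier. For the end it weighed a strong vinyl-metal bond and the chelate against acetic acid, a weaker ligand that stayed bound through its carbonyl oxygen, and called the step slightly downhill. At the saddle point it pictured the bond from Rh1 to C5 as almost formed and C5-H5 as clearly stretched, with the proton roughly midway to O2.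

Now the calculation. OrbMol v2 approximates ωB97M-V/def2-TZVPD; a small network taught at this level on like steps corrected its electronic energies. Zero-point energy is left out of the electronic energies, while a hydrogen moves in this step. The scale is gas-phase electronic energy, from the starting form. The answer to the opening question is a saddle point 6.5 kcal/mol above the start. The barrier rests on a single starting conformer. The guess for the barrier, 9.0 kcal/mol, was 2.5 kcal/mol too high. The step ends 4.8 kcal/mol below its start. For end minus start the forecast came to -4.0 kcal/mol, 0.8 kcal/mol too high.

The geometry comes next, beginning with the new metal-carbon bond. At the saddle point Rh1-C5 measures 2.19 Å; it is 2.41 Å at the start and 2.07 Å at the end. On Rh1-C5 in the transition structure the forecaster said 2.18 Å, which is 0.01 Å too short. C5-H5 goes from 1.09 Å at the start to 1.31 Å at the saddle point. On C5-H5 at the transition state the forecaster said 1.33 Å, which is 0.02 Å too long. H5-O2 moves from 1.31 Å in the transition structure to 0.99 Å at the end. At the transition state the angle C5-H5-O2 comes to 176°. At the transition state Rh1-O4 is 2.11 Å; it is 2.06 Å at the start and 2.18 Å at the end. At the saddle point the angle N6-Rh1-C5 is 77°, at the end 78°. The angle O4-Rh1-C5 is 96° in the transition state.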